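`C/[N:3]=[C:1](\C)[CH-:9][N+:2]#[C:4]c1cccc(F)c1`

The bond to be made is C4-N3, between the two ends of this open chain: `C/[N:3]=[C:1](\C)[CH-:9][N+:2]#[C:4]c1cccc(F)c1>>C[n:3]1[c:1](C)[cH:9][n:2][c:4]1-c1cccc(F)c1`. As drawn, from left to right, this step is a ring closure of a C-imidoyl nitrile ylide to an imidazole. On the left stands a single neutral molecule carrying two formal charges, a minus on C9 and a plus on N2. Its chain runs N3, C1, C9, N2, C4, with a double bond from N3 to C1 and a triple bond from N2 to C4. At the two ends of the chain, N3 carries a methyl group and C4 a phenyl ring with a fluorine meta to the point of attachment. C1 bears a second methyl group, and C9 bears one hydrogen. On the right stands one molecule again, an imidazole with no formal charges, whose five-membered ring is made of those five chain atoms. Across the new bond, the methyl group on N3 and the fluorophenyl ring on C4 stand on adjacent ring atoms. The drawing shows no bond broken outright. With the ring written in alternating single and double bonds, C1-N3 drops to a single bond, C9-C1 rises to a double bond, and C4-N2 goes from triple to double. Geometries, harmonic frequencies and energies are all computed at B3LYP-D3(BJ)/def2-SVP in the gas phase; throughout this class one molecule becomes another; the two reaction energies told here are taken between the reactant and the product, each at its lowest located minimum, as the product side's energy less the reactant side's. A correction of +3.2 kcal/mol leads from this step's reaction energy of -60.9 kcal/mol in electronic energy to -57.7 kcal/mol with zero-point energy. Every vibration keeps some energy even at absolute zero, its zero-point energy; no molecule is gained or lost here, so the correction reflects stiffer or softer vibrations, not more or fewer of them. Across all classes, over 14,077 computed steps in which one molecule becomes another (none larger than 26 non-hydrogen atoms), 0.0 kcal/mol is the median correction, and from -0.9 kcal/mol to +1.8 kcal/mol lie four in five; where no class is known, nothing is added to the electronic reaction energy; keep a margin of 1.8 kcal/mol. Counting this class alone, 43 steps give a median correction of +3.0 kcal/mol, four in five between +2.7 kcal/mol and +3.3 kcal/mol; the step told here stands inside that range. The finer rule puts the reaction energy with zero-point energy of a further step of the class at its electronic reaction energy plus 3.0 kcal/mol, margin 0.3 kcal/mol, as far as that range reaches from the median; both margins are on the correction between the two kinds of energy, neither on the level's own error. Worked on this step, the rule by the count of molecules keeps -60.9 kcal/mol; computed: -57.7 kcal/mol; 3.2 kcal/mol apart, outside the count's margin of 1.8 kcal/mol. The class's rule, worked likewise: -60.9 kcal/mol plus 3.0 kcal/mol gives -57.9 kcal/mol, 0.2 kcal/mol from the computed -57.7 kcal/mol, inside the class's margin of 0.3 kcal/mol; on this step the class's rule is the closer of the two.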